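The reactant `C[C:9](C)(/[N:7]=[N:4]\[N:5]=[CH2:6])[CH3:8]` carries a tert-butyl group on one end of a chain of three nitrogen atoms. The quaternary carbon C9 bears three methyl groups, one of them C8, and is singly bonded to N7. N7 is doubly bonded to N4, N4 is singly bonded to N5, and N5 is doubly bonded to the terminal methylene carbon C6. In the product `C[C:9](C)=[N+:7]=[N:4][N:5]([CH2-:6])[CH3:8]` the methyl carbon C8 stands on N5, C9 keeps two methyl groups, N7 bears a formal positive charge and C6 a formal negative charge. Read from the drawings, C9-C8 breaks and C8-N5 forms. A methyl group is handed over from carbon to nitrogen within one molecule. As drawn, C6-N5 drops to a single bond, and C9-N7 rises to a double bond. The remaining atoms of the chain keep their neighbours.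

Several things are open. How high is the barrier for such a methyl shift? Where on the path does the transition state lie? How far apart are C8 and its two partners while the methyl group is in transit, and does the bonding change in a single sweep or in separate phases?

Two conventions come in at this point. For the bonding, charges are IAO charges and bond orders are Wiberg bond orders in the IAO basis. For the energies, barriers are counted from the minimum at the reactant end of the path; unless something else is named they are given in electronic energy, in the gas phase, at B3LYP-D3(BJ)/def2-SVP.

The place to look near the reactant end is the methyl carbon C8, with its old partner C9 on one side and its new partner N5 on the other. In the calculation, 23% into the stretch of the path in which the bonds change, the electronic energy at B3LYP-D3(BJ)/def2-SVP in the gas phase stands at 46.1 kcal/mol above the minimum at the reactant end of the path; C8-N5 is 2.28 Å long (bond order 0.12), C9-C8 is 2.03 Å long (0.76).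

The next thing to locate is the saddle point itself. On the computed path, the transition state lies at 52% of the stretch of the path in which the bonds change, and judged by how far the bond changes have come, the transition state is central. The top of the path corresponds to a 60.0 kcal/mol barrier in electronic energy above the minimum at the reactant end of the path at B3LYP-D3(BJ)/def2-SVP in the gas phase. A single-point energy on the same geometries yields a 71.5 kcal/mol barrier in electronic energy above the minimum at the reactant end of the path at ωB97M-V/def2-TZVP//B3LYP-D3(BJ)/def2-SVP in the gas phase.

How do the two bonds to C8 stand relative to each other at the top? According to the computed bond orders, at the transition state, C9-C8 is further along than C8-N5. The midpoints of the two changes can be placed as well: C9-C8 is half changed at 43% of the stretch of the path in which the bonds change, and C8-N5 is half changed at 59% of that stretch. As for the overall shape, along the path the bonds change in one stage.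

Beyond the saddle point the same three atoms remain the ones to watch: the distance from C8 back to C9, the distance from C8 on to N5, and the energy still held by the molecule. On the product side, 74% into the stretch of the path in which the bonds change, the electronic energy at B3LYP-D3(BJ)/def2-SVP in the gas phase stands at 52.7 kcal/mol above the minimum at the reactant end of the path; C8-N5 is 1.91 Å long (bond order 0.66), C9-C8 is 2.50 Å long (0.13).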